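Which bonds must be made and which broken in `CC(C)(C)[C:3]#[N+:9][CH2-:5].c1coc([C:8]#[CH:2])n1>>CC(C)(C)[C:3]1=[N:9][CH2:5][CH:2]=[C:8]1c1ncco1`, and how do its two sides stand to each other?

The step drawn here, read from left to right, is a 1,3-dipolar cycloaddition of a nitrile ylide to an alkyne.

Two bonds have to be made, C3-C8 and C5-C2, and each joins an end of one molecule to an end of the other. No bond has to be broken outright; the drawn change in the alkyne is one of order, with C8-C2 a triple bond on the left and a double bond on the right. The left side holds two molecules. The first is the nitrile ylide: C3 is triple-bonded to N9, N9 carries a formal positive charge, and C5, a methylene end bonded to N9, carries a formal negative charge. The second is a terminal alkyne. C3 bears a tert-butyl group. C8 bears an oxazole ring, attached through the ring carbon that lies between the ring oxygen and the ring nitrogen, and C2 bears one hydrogen. The right side holds one molecule, neutral as drawn, with no formal charge on N9 or C5. Its new five-membered ring runs through C3, N9, C5, C2 and C8, and the triple bond of the ylide is a double bond in it. The tert-butyl group and the oxazole ring now stand on neighbouring ring atoms, and C5 is the one ring carbon with two hydrogens.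

Each reaction energy is the difference between the separate, relaxed molecules of the two sides: what the product side has, less what the reactant side has; the geometries, the harmonic frequencies and the energies all come from one level, B3LYP-D3(BJ)/def2-SVP in the gas phase; throughout this class two molecules become one; 298.15 K, every species an ideal gas at 1 atm. In electronic energy the reaction energy is -97.1 kcal/mol, in free energy -76.1 kcal/mol: this step's correction comes to +21.0 kcal/mol. The entropy term alone comes to +16.8 kcal/mol: the product is one molecule where two moved and turned freely, and that motion is now vibration; zero-point energy and thermal enthalpy make up the other +4.2 kcal/mol of the correction. Class aside, over 22,021 computed steps in which two molecules become one, none larger than 28 non-hydrogen atoms, the corrections centre on a median of +18.1 kcal/mol, with four in five between +16.1 kcal/mol and +19.7 kcal/mol; for a step whose class is not counted, that gives: electronic reaction energy plus 18.1 kcal/mol, margin 2.0 kcal/mol. The margin is too narrow for some kinds of joining, though, whose correction is only about 15 kcal/mol. Set apart as this class, 296 counted steps show a median correction of +19.5 kcal/mol, with +18.7 kcal/mol to +20.5 kcal/mol for four in five; this step's own correction lies over that range. The reaction energy in free energy of a further step of this class is estimated by its electronic reaction energy plus 19.5 kcal/mol, the margin being 1.0 kcal/mol, as far as that range reaches from the median; neither margin says how accurate a reaction energy is at this level: each measures the spread of the correction. For this step the coarser estimate is -79.0 kcal/mol, the computed value -76.1 kcal/mol: 2.9 kcal/mol away, outside the coarser rule's margin of 2.0 kcal/mol. With the class's median instead, -97.1 kcal/mol plus 19.5 kcal/mol makes -77.6 kcal/mol, 1.5 kcal/mol away from the computed -76.1 kcal/mol, outside the class's margin of 1.0 kcal/mol; the nearer estimate is the class's.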